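In `C[N:6](C)Cc1ccco1.[CH3:2][F:8]>>C[N+:6](C)(Cc1ccco1)[CH3:2].[F-:8]`, N6 carries two methyl groups and a methylene group that ties it to a furan ring, and it bears no formal charge on the left. C2 is the carbon of a methyl group, with three hydrogens and F8 as its substituents. On the right, N6 holds a third methyl group and a positive formal charge, and F8 stands alone as an anion. N6-C2 forms and C2-F8 breaks in the same step. The step drawn here, read from left to right, is a Menshutkin reaction (an amine with an alkyl halide). Two neutral molecules enter and two ions leave. How high is the saddle point between these two ends? Does that height stay one number when the same structures are evaluated at other levels? And where does the step end relative to its start? A height needs a convention before it can be stated. Here, barriers are counted from the separated molecules; unless something else is named they are given in electronic energy, in a conductor-like polarizable continuum model of acetonitrile, at ωB97M-V/def2-TZVP//B3LYP-D3(BJ)/ma-def2-SVP (with p functions on hydrogen); the geometries were optimised in that medium too. The saddle point then carries a 21.0 kcal/mol barrier in electronic energy above the separated molecules at ωB97M-V/def2-TZVP//B3LYP-D3(BJ)/ma-def2-SVP (with p functions on hydrogen) in a conductor-like polarizable continuum model of acetonitrile. Now the structures stay fixed and only the level of the energy evaluation changes, with five levels in all. With the saddle point and the minima on both sides kept as optimised at B3LYP-D3(BJ)/ma-def2-SVP (with p functions on hydrogen), the barrier in electronic energy above the separated molecules in a conductor-like polarizable continuum model of acetonitrile comes to 14.7 kcal/mol at B3LYP-D3(BJ)/ma-def2-SVP (with p functions on hydrogen), 17.3 kcal/mol at B3LYP-D3(BJ)/def2-TZVP, 22.5 kcal/mol at M06-2X/def2-TZVP, 21.2 kcal/mol at ωB97X-D/def2-TZVP and 21.0 kcal/mol at ωB97M-V/def2-TZVP. That leaves the end of the path: how does the minimum on the product side compare with the minimum on the reactant side? The step has a reaction energy of 0.8 kcal/mol in electronic energy between the minima at the two ends of the path at ωB97M-V/def2-TZVP//B3LYP-D3(BJ)/ma-def2-SVP (with p functions on hydrogen) in a conductor-like polarizable continuum model of acetonitrile. The path shows a reaction energy of -9.1 kcal/mol in electronic energy between the minima at the two ends of the path at B3LYP-D3(BJ)/ma-def2-SVP (with p functions on hydrogen) in a conductor-like polarizable continuum model of acetonitrile. The def2-TZVP basis has no diffuse functions, and so puts the fluoride ion too high in energy. B3LYP-D3(BJ)/ma-def2-SVP has them, and is the better guide here: it gives this step an electronic reaction energy of -9.1 kcal/mol between the two ends of the path, which is downhill, not uphill.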